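`[H]/N=[C:9]1\O[CH:6]1[CH:4]=[CH2:7].N[CH:1]=O`

Take the ring of reacting atoms at the saddle point: six atoms, C1, H1, C7, C4, C6 and C9. Where do they come from? Formamide, `N[CH:1]=O`, brings C1 and the hydrogen H1 on it. The partner, `[H]/N=[C:9]1\O[CH:6]1[CH:4]=[CH2:7]`, brings the rest: a three-membered ring of C9, C6 and an oxygen, with an imine nitrogen on C9 and a vinyl group, C4 and C7, on C6.

What has to change on the way to `[H]/N=[C:9](\O/[CH:6]=[CH:4]\[CH3:7])[C:1](N)=O`? You can read it off the drawings. C1-H1 breaks and C7-H1 forms, which puts the hydrogen on the end carbon of the vinyl group. C9-C6 breaks, and the three-membered ring opens. C9-C1 forms, which joins the amide carbon to C9. C7-C4 drops to a single bond and C6-C4 rises to a double bond. Two bonds form and two break, and the oxygen stays on C9 and on C6 throughout.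

The saddle point and the minima on both sides were optimised at B3LYP-D3(BJ)/def2-SVP in the gas phase; each other level you meet today is a single point on those geometries. So, how high is this saddle point, and how far does the number differ from one level to another? Barriers are counted from the separated molecules; unless something else is named they are given in electronic energy, in the gas phase, at B3LYP-D3(BJ)/def2-SVP. Start with the level that supplied the structures, where the calculation gives a barrier of 56.3 kcal/mol in electronic energy above the separated molecules at B3LYP-D3(BJ)/def2-SVP in the gas phase.

What does the dispersion term do to this number? At B3LYP-D3(BJ)/def2-SVP, in electronic energy, the D3(BJ) dispersion term lowers the barrier, counted from the separated molecules, by 6.4 kcal/mol. Take that term away and you arrive at a barrier of 62.7 kcal/mol in electronic energy above the separated molecules at B3LYP/def2-SVP//B3LYP-D3(BJ)/def2-SVP in the gas phase.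

Now change functional and basis set in one move. What do you get? The answer for the next level is a barrier of 65.4 kcal/mol in electronic energy above the separated molecules at M06-2X/def2-TZVP//B3LYP-D3(BJ)/def2-SVP in the gas phase. And the shift? Going from B3LYP-D3(BJ)/def2-SVP to M06-2X/def2-TZVP//B3LYP-D3(BJ)/def2-SVP, in electronic energy in the gas phase, raises the barrier, counted from the separated molecules, by 9.1 kcal/mol.

One level remains, again a single point on the same structures. Here the calculation arrives at a barrier of 67.3 kcal/mol in electronic energy above the separated molecules at ωB97M-V/def2-TZVP//B3LYP-D3(BJ)/def2-SVP in the gas phase. Set it beside the level of the structures: going from B3LYP-D3(BJ)/def2-SVP to ωB97M-V/def2-TZVP//B3LYP-D3(BJ)/def2-SVP, in electronic energy in the gas phase, raises the barrier, counted from the separated molecules, by 11.1 kcal/mol.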